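`C[c:6]1[n:11][cH:4][cH:2][n:3][n:7]1.CO/[CH:1]=[CH:10]/[N+](=O)[O-]>>CO[C@@H:1]1[C@H:2]2[CH:4]=[N:11][C@:6](C)([N:7]=[N:3]2)[C@H:10]1[N+](=O)[O-]`

`C[c:6]1[n:11][cH:4][cH:2][n:3][n:7]1.CC/[CH:1]=[CH:10]/[N+](=O)[O-]>>CC[C@H:1]1[C@@H:2]2[CH:4]=[N:11][C@@:6](C)([N:7]=[N:3]2)[C@@H:10]1[N+](=O)[O-]`

The pair shown is made of two reactions of a single class: each time, from left to right as drawn, a Diels-Alder reaction of an azine with an alkene or allene.

The methoxy member and the ethyl member have the same azine on the left-hand side, a six-membered ring running C6, N11, C4, C2, N3, N7 with a methyl group on C6. Its partner in each is an alkene with the double bond C1-C10 and a nitro group on C10. The right-hand side of each is a single bicyclic molecule in which the bridgeheads C2 and C6 are linked by three bridges of two atoms: N3 and N7, C4 and N11, C1 and C10. Two bonds form in both reactions: C6-C10 and C2-C1. C1-C10 drops to a single bond. In the former azine ring, C6-N7, N3-C2, C6-N11 and C4-C2 each drop to a single bond, whereas N7-N3 and N11-C4 each rise to a double bond. One group is changed: the methoxy member has a methoxy group on C1, the ethyl member an ethyl group on C1. On the left-hand side C1 is an alkene carbon; on the right-hand side it is a ring carbon bonded to C2 and C10. On either side, the group stands on an atom whose bonds change.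

Structures are not part of the comparison: reactants and products are those optimised at B3LYP-D3(BJ)/def2-SVP for both levels; what is compared throughout is the electronic reaction energy in the gas phase; either member's reaction energy is a difference between the separate, relaxed molecules of the two sides: right-hand side less left-hand side; two reaction energies within 1.0 kcal/mol of each other are too close to call; otherwise the more negative one is named as the lower.

The reaction energies at M06-2X/def2-TZVP are -7.1 kcal/mol (the methoxy member) and -12.7 kcal/mol (the ethyl member); the two differ by 5.6 kcal/mol, with the ethyl member the lower.

At ωB97M-V/def2-TZVP the reaction energy of the methoxy member is -10.9 kcal/mol and that of the ethyl member -16.3 kcal/mol: a difference of 5.4 kcal/mol, and the ethyl member lies lower.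

Subtracting the methoxy member's reaction energy from the ethyl member's gives the energy of a formal exchange: the ethyl member's reaction forwards, the methoxy member's backwards.

Putting ωB97M-V/def2-TZVP in place of M06-2X/def2-TZVP shifts the methoxy member's reaction energy by -3.8 kcal/mol and the ethyl member's by -3.6 kcal/mol; with its sign, the difference is -5.6 kcal/mol before and -5.4 kcal/mol after the change, 0.2 kcal/mol apart.

From 277 reactions of this class 319 pairs were formed and counted: the median sizes are 2.9 kcal/mol for the shift of a reaction energy and 0.3 kcal/mol for the change of a difference; in eight pairs out of ten the change stays at 0.7 kcal/mol or less; a lower member is named at M06-2X/def2-TZVP in 234 pairs; at ωB97M-V/def2-TZVP that member stays lower in 206, gives way in none, and the call is too close in 28; this pair is one of the pairs counted for the class.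

In the case of one more pair from this class, take the difference at ωB97M-V/def2-TZVP to be its value at M06-2X/def2-TZVP: within 0.7 kcal/mol of that value eight times out of ten; in 206 of the 234 ranked pairs the lower member stays the same; for a single reaction energy the median shift is 2.9 kcal/mol: at least twice a difference's 0.3 kcal/mol; the accuracy of either level is not what these counts test.

In this pair the difference changes by 0.2 kcal/mol, within the rule's 0.7 kcal/mol; and the ethyl member keeps the lower reaction energy from M06-2X/def2-TZVP to ωB97M-V/def2-TZVP.

How often such an estimate holds was counted on some computed cases of the class; for further cases it may hold less often.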